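`[H]/N=C1/C[C:6](=O)[N:8]1C.[H][H]`

Hydrogen adds across the ring bond N8-C6 of a four-membered ring and opens it: `[H]/N=C1/C[C:6](=O)[N:8]1C.[H][H]>>[H]/N=C(/C[CH:6]=O)[NH:8]C`. How high is the barrier, and what are the lengths of the four changing bonds at the transition state? The convention of the answer is this: unless something else is named, an energy here is an electronic energy at B3LYP-D3/TZVP in the gas phase, and a barrier is counted from the separate reactants, each as the data set optimised it on its own. The RGD1 data set reports no path followed from this saddle point at a DFT level; it assigned the saddle point to this reaction with a trained classifier; the energies, at B3LYP-D3/TZVP, are the set's own, and the bond orders and charges are ours, at B3LYP-D3(BJ)/def2-SVP on the set's geometries.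

The solution begins with the drawn structures. In the reactant `[H]/N=C1/C[C:6](=O)[N:8]1C`, C6 is a ring carbon that bears a doubly bonded oxygen, and its two ring neighbours are a methylene carbon and N8. N8 bears a methyl group and is also bonded to the ring carbon that carries the exocyclic imine group. The second reactant is `[H][H]`, made of Ha and Hb. In the product `[H]/N=C(/C[CH:6]=O)[NH:8]C` the ring is gone: C6 bears Ha and is an aldehyde carbon, and N8 bears Hb beside its methyl group. Four bonds change between the two sides. C6-Ha forms and N8-Hb forms, while Hb-Ha breaks and N8-C6 breaks. The four reacting atoms C6, Ha, Hb and N8 make up a ring of four atoms at the saddle point.

The first question is the height of the barrier. The forecaster reasoned that hydrogen has a strong bond and no low-lying empty orbital, so that an addition without a metal should be costly. It reasoned further that the opening of the small ring should give some energy back, and that the carbonyl oxygen should make C6 able to take up a hydride-like Ha. The nitrogen lone pair was thought to become available for a proton-like Hb once the ring bond has loosened. The calculation gives a 64.6 kcal/mol barrier in electronic energy at B3LYP-D3/TZVP in the gas phase (above the separate reactants, each as the data set optimised it on its own). On the barrier: the blind forecast of 55.0 kcal/mol for the barrier in electronic energy at B3LYP-D3/TZVP in the gas phase (above the separate reactants, each as the data set optimised it on its own) lies 9.6 kcal/mol under the calculated value.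

The second question is what lies on the product side. For the step as a whole the calculation gives a reaction energy of -20.5 kcal/mol in electronic energy at B3LYP-D3/TZVP in the gas phase (between the molecules of the two sides, each as the data set optimised it on its own). For the back reaction it gives a reverse barrier in electronic energy at B3LYP-D3/TZVP in the gas phase (above the product as the data set optimised it on its own) that comes to 85.1 kcal/mol.

The third question is the geometry of the four-membered arrangement. The forecaster expected the ring bond to be much stretched at the saddle point, and it expected the bond from nitrogen to the incoming hydrogen to be well on its way to forming. The calculated saddle point shows 1.64 Å for C6-Ha and 1.47 Å for N8-Hb and 0.93 Å for Hb-Ha and 1.98 Å for N8-C6 at the transition state. On the ring bond: the forecast of 2.05 Å for N8-C6 is 0.07 Å longer than the calculated value and counts as a hit. On the new bond at nitrogen: the forecast of 1.35 Å for N8-Hb is 0.12 Å shorter than the calculated value and counts as a hit.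

The fourth question is how far each bond has changed, and it needs a definition: by bond order is meant the Wiberg bond order in the IAO basis, by charge the IAO charge, at B3LYP-D3(BJ)/def2-SVP on the data set's geometries. For the two breaking bonds, N8-C6 has made 65% of its change in bond order at the transition state, and Hb-Ha has made 53% of its change in bond order. For the two forming bonds, C6-Ha has made 30% of its change in bond order, and N8-Hb has made 31% of its change in bond order. The two new bonds can be set side by side: at the transition state, N8-Hb and C6-Ha are about equally far along. Against the ring bond, at the transition state, N8-C6 is further along than N8-Hb. Over all four, the four forming and breaking bonds have made 45% of their change in bond order on average at the transition state, and this is a central transition state.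

The last question is how the charge is spread over the two hydrogen atoms and their partners. The calculation finds a charge of -0.10 e on Ha at the transition state and a charge of 0.18 e on Hb. Their partners carry a charge of 0.44 e on C6 and a charge of -0.37 e on N8.

The answer: a barrier of 64.6 kcal/mol in electronic energy at B3LYP-D3/TZVP in the gas phase (above the separate reactants, each as the data set optimised it on its own); C6-Ha at 1.64 Å and N8-Hb at 1.47 Å and Hb-Ha at 0.93 Å and N8-C6 at 1.98 Å at the transition state.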